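Study note on one step: `[H]/N=[CH:4]/[NH:7]C(C)=O>>CC(=O)[N:7]=[C:4]=N.[H][H]`.

The forecaster thought at once of a four-center elimination of dihydrogen. What the drawing itself gives: C4 carries H4 and a double bond to the other nitrogen, and N7 carries H7 and the acetyl group. C4 and N7 are neighbours, so H4 and H7 stand on adjacent atoms. H7-H4 forms, C4-H4 and N7-H7 break, and N7-C4 rises to a double bond. Nothing else in the molecule changes.

Next, the forecaster's reasoning toward the numbers. The forecaster pictured a tight ring of four atoms at the saddle point, with two strong sigma bonds partly broken and the new link between the hydrogens only partly made. It reasoned that the two departing hydrogens would approach each other with poor orbital overlap. The forecaster judged the product to lie uphill, since a cumulated system with an acyl group on nitrogen should be less stable than the conjugated starting material. It reasoned that the acetyl group would pull electron density from N7 and make H7 more proton-like. The forecaster expected H4 to leave as the hydride-like partner, and it argued that this polarization would ease the barrier without changing its character. The forecaster concluded that an uphill step should have a late saddle point resembling the product. It reasoned that C4-H4, as hydride donor and weaker partner, should be the more stretched of the two breaking bonds. The forecaster expected N7-H7 to stretch less because its hydrogen would move as a proton toward the departing hydride.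

Now the calculation. Convention for everything below: unless something else is named, an energy here is an electronic energy at ωB97M-V/def2-TZVP on geometries from B3LYP-D3(BJ)/def2-SVP in the gas phase, and a barrier is counted from the minimum at the reactant end of the path.

How high does the step go? The climb comes out as a barrier of 92.6 kcal/mol in electronic energy above the minimum at the reactant end of the path at ωB97M-V/def2-TZVP//B3LYP-D3(BJ)/def2-SVP in the gas phase. The blind forecast of 78.0 kcal/mol for the barrier in electronic energy above the minimum at the reactant end of the path at ωB97M-V/def2-TZVP//B3LYP-D3(BJ)/def2-SVP in the gas phase lies 14.6 kcal/mol under the calculated value. The other energy to note is a reaction energy in electronic energy between the minima at the two ends of the path at ωB97M-V/def2-TZVP//B3LYP-D3(BJ)/def2-SVP in the gas phase that comes to 29.9 kcal/mol.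

Next, the saddle point itself, which has a single imaginary frequency of 2078i cm-1. The path runs in one stage. Motion in that mode: H7-H4 makes up 45% of the stretching of the three forming and breaking bonds in the imaginary mode, N7-H7 makes up 40% of the stretching of the three forming and breaking bonds in the imaginary mode, and C4-H4 makes up 15% of the stretching of the three forming and breaking bonds in the imaginary mode.

Geometry, one bond at a time. The carbon side goes from a C4-H4 distance of 1.11 Å at the reactant end of the path to a C4-H4 distance of 1.55 Å at the transition state. The forecast of 1.55 Å for C4-H4 is exactly the calculated value and counts as a hit. On the nitrogen side the path starts at an N7-H7 distance of 1.01 Å at the reactant end of the path and reaches an N7-H7 distance of 1.38 Å at the transition state. The forecast of 1.35 Å for N7-H7 is 0.03 Å shorter than the calculated value and counts as a hit. The forming bond comes in with an H7-H4 distance of 1.01 Å, set against an H7-H4 distance of 0.76 Å at the product end of the path.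

Then the electronic side of the ring. The charges are IAO charges and the bond orders are of Wiberg's kind, in the IAO basis, at B3LYP-D3(BJ)/def2-SVP. The ring carries H7-H4 with a bond order of 0.36 at the transition state, C4-H4 with a bond order of 0.36 and N7-H7 with a bond order of 0.33. The link between the two heavy atoms appears as N7-C4 with a bond order of 1.34.

How far has each bond come? C4-H4 has covered 61% of the way to its product bond order, and N7-H7 has covered 64% of the way to its product bond order. H7-H4 has covered 36% of the way to its product bond order. The three forming and breaking bonds have made 54% of their change in bond order on average. The blind forecast that the transition state would be late does not hold: the saddle point is central.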